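The ethyl member is drawn as `O=c1o[cH:6][cH:5][cH:1][cH:3]1.CC/[CH:9]=[CH:8]\C>>CC[C@@H:9]1[C@H:3]2C(=O)O[C@H:6]([CH:5]=[CH:1]2)[C@@H:8]1C`, and the methoxy member as `O=c1o[cH:6][cH:5][cH:1][cH:3]1.CO/[CH:9]=[CH:8]\C>>CO[C@H:9]1[C@@H:3]2C(=O)O[C@@H:6]([CH:5]=[CH:1]2)[C@H:8]1C`.

One class holds both reactions shown: taken from left to right as drawn, either one is a Diels-Alder reaction of a 2-pyrone with an alkene.

The single change between the two structures is the group on C9: an ethyl group in the ethyl member, a methoxy group, bound through its oxygen, in the methoxy member. On the left-hand side of each reaction stand two separate molecules, the pyrone and an alkene. The pyrone ring holds the ring oxygen, the carbonyl carbon and the four carbons C3, C1, C5 and C6, with C3 bonded to the carbonyl carbon and C6 to the ring oxygen. The alkene has its double bond between C9 and C8. On the right-hand side of each stands one molecule, a bridged bicyclic lactone. Two bonds are new there: C3-C9 forms and C6-C8 forms. C9-C8 drops to a single bond. C3-C1 and C5-C6 drop to single bonds, and C1-C5 rises to a double bond. No pair of bonded atoms comes apart. The changed group sits directly on a reacting atom on both sides: on the left-hand side on C9, a carbon of the alkene double bond, and on the right-hand side on C9, now bonded to C3.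

Gas phase and electronic energy are common to the four reaction energies; which member has the lower, that is the more negative, reaction energy is said only for differences above 1.0 kcal/mol; one definition serves both members: right-hand side less left-hand side, taken between the separate, relaxed molecules of the two sides; the four numbers rest on the structures optimised at B3LYP-D3(BJ)/def2-SVP. Taken at B3LYP-D3(BJ)/def2-SVP, the reaction energy is -24.4 kcal/mol in the ethyl member's case and -23.4 kcal/mol in the methoxy member's: too close to call, the difference being 1.0 kcal/mol. The reaction energies at ωB97M-V/def2-TZVP are -29.6 kcal/mol (the ethyl member) and -28.4 kcal/mol (the methoxy member); the two differ by 1.2 kcal/mol, with the ethyl member the lower. The methoxy member's reaction energy less the ethyl member's equals the energy of an exchange on paper, in which the methoxy member's reaction runs forwards and the ethyl member's backwards. The shifts from B3LYP-D3(BJ)/def2-SVP to ωB97M-V/def2-TZVP are -5.2 kcal/mol (the ethyl member) and -5.0 kcal/mol (the methoxy member); that takes the difference from +1.0 kcal/mol to +1.2 kcal/mol: a change of 0.2 kcal/mol. Within the class (168 counted pairs from 123 reactions), a pair's difference changes by a median of 0.6 kcal/mol, against 5.1 kcal/mol for a reaction energy alone, both as sizes; in eight pairs out of ten the change is 1.3 kcal/mol or less; for the 118 pairs that can be ranked at B3LYP-D3(BJ)/def2-SVP, the ranking at ωB97M-V/def2-TZVP is the same in 94, reversed in none and too close to call in 24; the pairs counted for the class include this pair. Given a further pair from this class, the difference at B3LYP-D3(BJ)/def2-SVP is kept as the estimate at ωB97M-V/def2-TZVP, with 1.3 kcal/mol either way covering eight cases out of ten; of the 118 ranked pairs the ranking survives in 94; single reaction energies are shifted at least twice as much, 5.1 kcal/mol against 0.6 kcal/mol in the median; whether either level is right in itself, these counts do not say. In this pair the difference changes by 0.2 kcal/mol, within the rule's 1.3 kcal/mol; the call is too close at B3LYP-D3(BJ)/def2-SVP; at ωB97M-V/def2-TZVP the lower reaction energy belongs to the ethyl member.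

How often such an estimate holds was counted on some computed cases of the class; for further cases it may hold less often.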